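One starting structure, `C[CH:6]([CH3:4])[NH:1][NH:8]N`, and two ways out of it. Both ways remove methane, and they remove it through the same atoms: H8 moves from N8 to C4, and C4 parts from C6. In bond terms, C4-H8 forms, C6-C4 breaks and N8-H8 breaks, which makes two bonds broken and one new bond made. Path 2 is written `C[CH:6]([NH:1][NH:8]N)[CH3:4]>>C[CH-:6]/[NH+:1]=[N:8]\N.[CH4:4]`, and path 1 is written `C[CH:6]([NH:1][NH:8]N)[CH3:4]>>C[CH-:6]/[NH+:1]=[N:8]/N.[CH4:4]`.

What differs between them? Only the fragment that remains beside methane. Both fragments are drawn with a double bond between N1 and N8, a formal positive charge on N1 and a formal negative charge on C6. The two drawings carry opposite arrangements across that double bond: `C[CH-]/[NH+]=N\N` on path 2 and `C[CH-]/[NH+]=N/N` on path 1.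

A sceptic has to settle several things here. Where does each transition state stand between its two ends? Which of the changing bonds has moved furthest? How high is each barrier? And what, if anything, sets the two transition states apart?

Start with the shape of the saddle point. On path 2 the reacting atoms form a ring of five atoms at the transition state: H8, C4, C6, N1 and N8. Any talk of how far a bond has come needs a yardstick: bond orders are Wiberg bond orders in the IAO basis and charges are IAO charges, at B3LYP-D3(BJ)/def2-SVP. Where, then, do the saddle points stand? In the calculation, the transition state is central in both paths.

Now the two bonds that break. Of C6-C4 and N8-H8, which has come further on path 2? At the transition state of path 2, C6-C4 is further along than N8-H8. Path 1 takes the same question, with one more added: how does N8-H8 stand against C4-H8? At the transition state of path 1, C6-C4 is further along than N8-H8, and at the transition state of path 1, N8-H8 and C4-H8 are about equally far along.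

With the structures in hand, the energies can be asked for. The convention has to be clear beforehand: unless something else is named, an energy here is an electronic energy at ωB97M-V/def2-TZVP on geometries from B3LYP-D3(BJ)/def2-SVP in the gas phase, and a barrier is counted from the minimum at the reactant end of the path. How high is each barrier? The calculation gives both at once: the barrier in electronic energy above the minimum at the reactant end of the path at ωB97M-V/def2-TZVP//B3LYP-D3(BJ)/def2-SVP in the gas phase on path 1, 76.0 kcal/mol, and that on path 2, 76.2 kcal/mol, are about the same. What is the gap between them? Put as one figure, the barrier in electronic energy above the minimum at the reactant end of the path at ωB97M-V/def2-TZVP//B3LYP-D3(BJ)/def2-SVP in the gas phase of path 2 and that of path 1 lie 0.2 kcal/mol apart, which counts as about the same. Can a winner be named? Path 1 and path 2 lie too close to name a winner.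

The two fragments are different structures, and the energy between the ends of each path is a separate question. What comes out for it? The reaction energy in electronic energy between the minima at the two ends of the path at ωB97M-V/def2-TZVP//B3LYP-D3(BJ)/def2-SVP in the gas phase on path 1, 34.2 kcal/mol, is higher than that on path 2, 28.6 kcal/mol.

What is there to compare at the transition states themselves? The two paths are about the same in the mean share of their change in bond order that the three forming and breaking bonds have made, the charge on C6, the charge on C4, the charge on H8 and the synchronicity, all at the transition state. One atom remains to inspect. N8 is the atom that gives up H8 on both paths. What charge does it carry at each saddle point? The charge on N8 at the transition state of path 2, -0.25 e, is more negative than that at the transition state of path 1, -0.21 e.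

One last check: do the barriers stay put at the level that supplied the geometries? The calculation gives path 2 a barrier of 69.8 kcal/mol in electronic energy above the minimum at the reactant end of the path at B3LYP-D3(BJ)/def2-SVP in the gas phase on path 2. Path 1 comes to a barrier of 68.4 kcal/mol in electronic energy above the minimum at the reactant end of the path at B3LYP-D3(BJ)/def2-SVP in the gas phase on path 1.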